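The forecaster thought first of the charge that two neutral partners would have to separate in this step: `c1cccc(c1[C@](c1c[n:5]ccn1)(O)c1ccc(cc1)Cl)Cl.C(NC)([CH2:1][Cl:8])=O>>c1cccc(c1[C@@](c1c[n+:5]([CH2:1]C(NC)=O)ccn1)(c1ccc(cc1)Cl)O)Cl.[Cl-:8]`. What happens here is a substitution of halide by a pyridine-type nitrogen.

What has to be known before any height can be named? How willing is the attacking atom? The forecaster reasoned that N5 would be a poor nucleophile. It argued that the second ring nitrogen would withdraw electron density, and that the carbinol substituent would add a slight further pull. The forecaster judged N5 to be the less hindered nitrogen, because it is not next to the substituted ring carbon. The substituent should therefore cost little in that respect. Even so, the forecaster expected the poor nucleophile to mean a high barrier.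

What might ease the climb at the other partner? The forecaster thought that the amide carbonyl should help at C1. It also reasoned that the amide hydrogen could point toward the departing chloride and stabilise it. A second question concerns the two changing bonds. The forecaster pictured C1-Cl8 stretched beyond its normal length, and it expected N5-C1 to stay longer than its final length at the transition state.

Each of these expectations needs a number to test it. Both geometries and energies come from a neural network potential, OrbMol v2. Barriers start from the complex of both partners, as gas-phase free energy (298 K and 1 atm, Grimme's treatment of low modes), where nothing else is named.

How high is the step? The calculation yields a barrier that comes to 37.3 kcal/mol. The blind guess of 29.0 kcal/mol for the barrier lay 8.3 kcal/mol too low. The path started from a single initial conformer.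

How are the three reacting atoms arranged at the top of that climb? The computed structure has N5-C1-Cl8 at 174° at the saddle.

How far has each bond changed in that one picture? Charges and Wiberg bond orders come from GFN2-xTB. The computed values are N5-C1 with a bond order of 0.42 at the saddle point and C1-Cl8 with a bond order of 0.44.

Bond orders are one measure, and lengths are the other. What is the breaking bond's length on each side of the comparison? The calculation places C1-Cl8 at 1.79 Å at the path's reactant end and C1-Cl8 at 2.37 Å at the saddle. The guess of 2.30 Å for C1-Cl8 proved 0.07 Å too short.

The new bond needs the same scrutiny. Its two computed geometries have an N5-C1 distance of 1.48 Å in the path's last minimum and N5-C1 at 1.90 Å at the saddle. The guess of 1.95 Å for N5-C1 ended up 0.05 Å too long. The potential imitates ωB97M-V/def2-TZVPD.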